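How far can you get with this ring closure from the structures alone, and what does the calculation then say about each guess?

Let us start with what the forecaster could see, and what it could not. It had the structures, the bonds that change, the level of theory and the medium, and it had no number from the calculation. Here is the step as drawn: `OC/[C:9](=[CH:5]\CCC[CH:8]=[CH2:1])[CH:6]=[CH2:3]>>OC[C:9]1=[CH:6][CH2:3][CH2:1][C@H:8]2CCC[C@@H:5]21`.

The step drawn here, read from left to right, is an intramolecular Diels-Alder reaction.

Read the labels along the open chain of `[CH2:1]=[CH:8]CCC/[CH:5]=[C:9](/[CH:6]=[CH2:3])CO`. C3, C6, C9 and C5 make up the conjugated diene, and the hydroxymethyl group sits on C9. C8 and C1 make up the terminal alkene, and a chain of three carbons links C8 to C5. Two new bonds form, C5-C8 and C3-C1. C9-C6 rises to a double bond, while C5-C9, C6-C3 and C8-C1 each drop to a single bond. The product `OCC1=CCC[C@H]2CCC[C@H]12` holds a five-membered ring fused to a six-membered ring. The path in question carries a trans ring fusion.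

Now the forecaster's reasoning. It judged that neither partner was electronically activated. The forecaster thought the hydroxymethyl group was only a weak donor. It assumed that the alkene was a plain monosubstituted one. The barrier should then be that of a neutral reaction. The forecaster expected the short chain to lower that barrier somewhat, and the trans fold should raise it a little.

On the lengths, the forecaster reasoned that the short chain would hold C5-C8 close. It expected C5-C8 to be the more advanced bond. It expected the untethered C3-C1 to trail slightly. The forecaster judged that both distances would fall in the usual range for forming bonds. The forecaster concluded that the transition state would be central, midway between reactant and product.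

Time to open the calculation. Unless the sentence names something else, read every energy as electronic energy at M06-2X/def2-TZVP on geometries from B3LYP-D3(BJ)/def2-SVP in the gas phase and every barrier as measured from the minimum at the reactant end of the path. The calculation gives a 22.2 kcal/mol barrier at M06-2X/def2-TZVP//B3LYP-D3(BJ)/def2-SVP in the gas phase, in electronic energy, above the minimum at the reactant end of the path. The blind forecast of 24.0 kcal/mol for the barrier in electronic energy above the minimum at the reactant end of the path at M06-2X/def2-TZVP//B3LYP-D3(BJ)/def2-SVP in the gas phase was 1.8 kcal/mol too high, which counts as a hit. The whole step comes to a -40.0 kcal/mol reaction energy at M06-2X/def2-TZVP//B3LYP-D3(BJ)/def2-SVP in the gas phase, in electronic energy, between the minima at the two ends of the path.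

The saddle point itself has a single imaginary frequency of 492i cm-1. Of the stretching of the two forming bonds in the imaginary mode, C5-C8 makes up 43%. The optimised structure has C5-C8 measuring 2.23 Å at the transition state. The forecast of 2.21 Å for C5-C8 was 0.02 Å too short, which counts as a hit. The bond between the two methylene ends comes in with C3-C1 measuring 2.27 Å. The forecast of 2.30 Å for C3-C1 was 0.03 Å too long, which counts as a hit. The finished ring system has C5-C8 measuring 1.53 Å at the product end of the path and C3-C1 measuring 1.54 Å.

What remains is the position of the saddle point along the path. Charges are IAO charges and bond orders are Wiberg bond orders in the IAO basis, at B3LYP-D3(BJ)/def2-SVP. The new bonds show a C5-C8 bond order of 0.35 at the transition state and a C3-C1 bond order of 0.37. In the diene, the middle bond has a C9-C6 bond order of 1.34, beside a C5-C9 bond order of 1.45. The two terminal double bonds carry a C6-C3 bond order of 1.53 and a C8-C1 bond order of 1.53. C5-C8 has made 35% of its change in bond order, and C3-C1 has made 36% of its change in bond order. Along the path C3-C1 and C5-C8 change together, and along the path the bonds change in one stage. The saddle point has a synchronicity of 0.98 at the transition state. On average the two forming bonds stand at 36% of their change in bond order at the transition state. The blind forecast that the transition state would be central does not hold: this is an early transition state.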